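Notes to self on this one: `Fc1cccc([C:1](=[O:7])[CH2:9][B:2]2OCCCO2)c1>>Fc1cccc([C:1]([O:7][B:2]2OCCCO2)=[CH2:9])c1`. Start with the reactant, `[O:7]=[C:1]([CH2:9][B:2]1OCCCO1)c1cccc(F)c1`. Its carbonyl carbon C1, double-bonded to O7, carries an aryl ring on one side and the methylene carbon C9 on the other. The aryl ring is a phenyl with a fluorine meta to C1. C9 has two hydrogens, and its remaining neighbour besides C1 is the boron B2. B2 has three bonds: one to C9 and two to ring oxygens. Those two oxygens are tied to each other by a chain of three methylene groups, giving a six-membered ring with boron in it. As drawn, from left to right, this step is a 1,3-shift of boron from carbon to oxygen in an alpha-boryl ketone.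

Now the bonds. C9 and O7 are both attached to C1, so the old and new partners of boron are neighbours of the same carbon. B2-C9 breaks. B2-O7 forms. C1-O7 drops to a single bond. C9-C1 rises to a double bond. What is new in the product, `[CH2:9]=[C:1]([O:7][B:2]1OCCCO1)c1cccc(F)c1`, is the terminal methylene C9 double-bonded to C1, and O7 as a bridge between C1 and B2, with B2 now bearing three oxygens and no carbon.

Both barriers count from the reactant at its lowest located minimum, at B3LYP-D3(BJ)/def2-SVP in the gas phase, with geometries and harmonic frequencies of that level; in this class one molecule passes through the saddle point. Vibrations keep half a quantum each even at absolute zero: the zero-point energy; its change on the way to the saddle point goes into the barrier. For this step the calculation gives 28.4 kcal/mol in electronic energy and 26.7 kcal/mol with zero-point energy: its correction is -1.7 kcal/mol. Four in five corrections among 88 counted steps of this class fall between -2.0 kcal/mol and -0.1 kcal/mol; the median is -1.4 kcal/mol; the step told here lies inside that range. Taking 1.4 kcal/mol off the electronic barrier of each of these steps gave the one with zero-point energy to within 1.3 kcal/mol in at least four cases in five: the margin to keep. Checked on this step itself: 27.0 kcal/mol from the rule, 26.7 kcal/mol from the calculation, a distance of 0.3 kcal/mol, inside the margin.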